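Let us begin with what the forecaster could see, and what it could not. It could see the structures, the bonds that change, the level, the medium and the question; it could see no number of the calculation. You are in the same position, so take the reaction as drawn: `C/[CH:2]=[CH:6]/[CH3:1].CC[N:7]=[CH2:4]>>CC[N:7]([CH3:4])[CH:2](C)[CH:6]=[CH2:1]`. Partner A is `C/[CH:2]=[CH:6]/[CH3:1]`, which bears C1, C2, C6 and H1, and partner B is `[CH2:4]=[N:7]CC`, which bears C4 and N7.

Read the labels with care. C1 is a methyl carbon of partner A, and C2 and C6 are its two alkene carbons. H1 travels from C1 to C4, and N7 gets a new bond to C2. So C4-H1 forms, N7-C2 forms and C1-H1 breaks. C1-C6 rises to a double bond, while C2-C6 and C4-N7 each drop to a single bond. Walk round C1, H1, C4, N7, C2 and C6 and you have a ring of six atoms.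

What would you make of that? The forecaster reasoned that this is a single ene step with partner B as the enophile. It thought the direction of addition awkward, since nitrogen would normally take the hydrogen and the imine carbon should not be the one to receive it. The forecaster reasoned that neither partner carries an activating group, and that such ene reactions already need a great deal of thermal energy. The forecaster concluded that the inverted polarity should make the barrier worse. The forecaster pictured H1 roughly midway between C1 and C4. It reasoned that N7-C2 should still be long, though the small size of nitrogen should keep it in check. The forecaster expected the hydrogen transfer to be roughly half complete and the heavy-atom bond to be advanced but unfinished. It concluded that the saddle point should lie centrally along the path.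

Now the calculation. How high is the climb? Barriers are counted from the complex of the two partners; unless something else is named they are given in electronic energy, in the gas phase, at ωB97M-V/def2-TZVP//B3LYP-D3(BJ)/def2-SVP. With the saddle point and the minima on both sides kept as optimised at B3LYP-D3(BJ)/def2-SVP, the barrier in electronic energy above the complex of the two partners in the gas phase comes to 33.7 kcal/mol at B3LYP-D3(BJ)/def2-SVP, 39.4 kcal/mol at M06-2X/def2-TZVP and 41.3 kcal/mol at ωB97M-V/def2-TZVP. The blind forecast of 40.0 kcal/mol for the barrier in electronic energy above the complex of the two partners at ωB97M-V/def2-TZVP//B3LYP-D3(BJ)/def2-SVP in the gas phase was 1.3 kcal/mol too low, which counts as a hit. And where does the path lead? Next comes a -7.8 kcal/mol reaction energy in electronic energy between the minima at the two ends of the path at ωB97M-V/def2-TZVP//B3LYP-D3(BJ)/def2-SVP in the gas phase.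

What does the climb pay for? Look at the cost of reshaping each partner: the electronic distortion energy of partner B at B3LYP-D3(BJ)/def2-SVP in the gas phase, 8.4 kcal/mol, is smaller than that of partner A, 30.3 kcal/mol. Once reshaped, the two meet with an electronic interaction energy of -8.6 kcal/mol between the two distorted partners at the transition state at B3LYP-D3(BJ)/def2-SVP in the gas phase. And the frontier orbitals? The calculation places the HOMO of partner A at -6.6 eV at B3LYP-D3(BJ)/def2-SVP and the LUMO of partner B at -0.1 eV at B3LYP-D3(BJ)/def2-SVP. On the other side you have the HOMO of partner B at -6.7 eV at B3LYP-D3(BJ)/def2-SVP and the LUMO of partner A at 0.7 eV at B3LYP-D3(BJ)/def2-SVP. The gap from the HOMO of partner A to the LUMO of partner B at B3LYP-D3(BJ)/def2-SVP, 6.4 eV, is smaller than the gap from the HOMO of partner B to the LUMO of partner A at B3LYP-D3(BJ)/def2-SVP, 7.3 eV.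

Turn to the geometry, and take the hydrogen's new neighbour. In the optimised structures you find C4-H1 measuring 1.11 Å at the product end of the path and C4-H1 measuring 1.86 Å at the transition state. The forecast of 1.35 Å for C4-H1 was 0.51 Å too short. What about the new carbon-nitrogen bond? The path gives N7-C2 measuring 1.47 Å at the product end of the path and N7-C2 measuring 1.57 Å at the transition state. The forecast of 2.15 Å for N7-C2 was 0.58 Å too long. For the bond that H1 leaves, the computed path has C1-H1 measuring 1.11 Å at the reactant end of the path and C1-H1 measuring 1.19 Å at the transition state.

One convention before the remaining question: by bond order is meant the Wiberg bond order in the IAO basis, by charge the IAO charge, at B3LYP-D3(BJ)/def2-SVP. Which way has charge moved between the partners? Partner B has given up 0.06 e of charge at the transition state, and partner A has taken up 0.06 e of charge at the transition state. And how far has each bond come? The bond order of C4-H1 at the transition state, 0.19, is smaller than that of N7-C2, 0.80. N7-C2 has covered 81% of the way to its product bond order at the transition state, while C4-H1 has covered 20% of the way to its product bond order. For the bond that H1 leaves, C1-H1 has covered 20% of the way to its product bond order. So the hydrogen transfer is less advanced than the forecaster expected. On average the three forming and breaking bonds stand at 40% of their change in bond order. The blind forecast that the transition state would be central holds: the saddle point is central.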